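`C1COC([C:7]#[N+:2][S-:9])O1.FC(F)(F)[C:6]#[CH:1]`

Bonds to make: C7-C1 forms between the carbon of one partner and the terminal carbon of the other, and S9-C6 forms between sulfur and the substituted carbon of the other partner. No bond breaks as drawn. C7-N2 and C1-C6 both begin as triple bonds and both end up as bonds of a new ring. Whole change, labels on the reacting atoms: `C1COC([C:7]#[N+:2][S-:9])O1.FC(F)(F)[C:6]#[CH:1]>>FC(F)(F)[c:6]1[s:9][n:2][c:7](C2OCCO2)[cH:1]1`.

Partner one, for my notes: `[S-][N+]#CC1OCCO1`, labelled `C1COC([C:7]#[N+:2][S-:9])O1`. Read its chain from carbon outward: C7 is triple-bonded to N2, and N2 is bonded to S9. N2 carries the formal plus charge and S9 the formal minus charge, at the open end of the chain. C7 has one substituent, a dioxolane ring, attached through the ring carbon that is bonded to both oxygens. That ring has five atoms: two oxygens, two methylene carbons and the attachment carbon.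

Partner two: `C#CC(F)(F)F`, labelled `FC(F)(F)[C:6]#[CH:1]`. A small molecule, with a carbon-carbon triple bond at one end. C1 carries the one hydrogen, and C6 carries the trifluoromethyl group.

Product: `FC(F)(F)c1cc(C2OCCO2)ns1`, labelled `FC(F)(F)[c:6]1[s:9][n:2][c:7](C2OCCO2)[cH:1]1`. This is an isothiazole. Its ring has five atoms: one sulfur, one nitrogen and three carbons. Walk around it and the order is S9, N2, C7, C1, C6, then back to S9. Sulfur and nitrogen stay bonded to each other, and the formal charges are gone from the drawing. The trifluoromethyl group ends up on C6, next to S9. The dioxolane ring ends up on C7, next to N2, and is drawn unchanged. C1 keeps its hydrogen and lies between the two substituted ring carbons.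

For this reaction's class there is a card, counted over 41 reactions that we computed ourselves; as drawn, each is a 1,3-dipolar cycloaddition of a nitrile sulfide to an alkyne, and each has a path that joins its two ends; all of them are computed here along the path that bonds the substituted carbon of the alkyne to the sulfur end of the dipole, and pair a nitrile sulfide with a terminal alkyne. The level is ωB97M-V/def2-TZVP//B3LYP-D3(BJ)/def2-SVP in the gas phase, the energies are electronic, and a barrier counts from the separated molecules. On the card the middle eight tenths of the barriers run from 5.6 kcal/mol to 11.5 kcal/mol, around a median of 8.4 kcal/mol. Tried on its own members, each left out in turn, the median of the others misses the calculated barrier by 1.9 kcal/mol on the mean; 44% of these estimates lie within two kcal/mol. For this reaction the estimate, the median of the other members, is 8.5 kcal/mol. Computed for this reaction itself, the barrier is 5.4 kcal/mol. That lies under the lower end of the span of the card's middle eight tenths. The estimate missed by 3.1 kcal/mol, too high; that is larger than the card's mean error of 1.9 kcal/mol. At the saddle point, for C7-C1 eight of ten of the card's reactions have 2.16 Å to 2.36 Å, the card estimates 2.24 Å, and the calculation gives 2.30 Å; for S9-C6 eight of ten of the card's reactions have 2.71 Å to 3.32 Å, the card estimates 2.85 Å, and the calculation gives 2.80 Å. Judged by how far the bond changes have come, the transition state is early.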